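All four paths start from one pair of molecules, the diene `FC(F)(F)/[CH:4]=[CH:6]/[CH:3]=[CH2:7]` and its partner `COC(=O)[CH:9]=[CH2:5]`. The trifluoromethyl group sits on C4 and the ester group on C9, while C7 and C5 are the methylene ends. Every path turns these two molecules into a six-membered carbon ring. Every path also has the same fate for the old bonds: C3-C6 rises to a double bond, and C7-C3, C6-C4 and C9-C5 each drop to a single bond. At the transition state the ester carbonyl is s-cis to the reacting C9-C5 double bond on all four paths, with the reacting atoms forming a ring of six atoms.

The fork lies in which ends meet. The meta pairing is drawn here: `FC(F)(F)/[CH:4]=[CH:6]/[CH:3]=[CH2:7].COC(=O)[CH:9]=[CH2:5]>>COC(=O)[C@@H:9]1[CH2:7][CH:3]=[CH:6][C@H:4](C(F)(F)F)[CH2:5]1`. C7-C9 and C4-C5 are its two new bonds. Reading round the product ring, C4 and C9 are both bonded to C5, and the two substituted carbons are kept apart by that one methylene. The ortho pairing is this one: `FC(F)(F)/[CH:4]=[CH:6]/[CH:3]=[CH2:7].COC(=O)[CH:9]=[CH2:5]>>COC(=O)[C@H:9]1[C@@H:4](C(F)(F)F)[CH:6]=[CH:3][CH2:7][CH2:5]1`. Here C7-C5 and C4-C9 are the new bonds, and the two substituted carbons end up as direct neighbours.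

Each pairing then splits by name into endo and exo, with an identical list of bonds. The meta products are `COC(=O)[C@@H:9]1[CH2:7][CH:3]=[CH:6][C@H:4](C(F)(F)F)[CH2:5]1` for endo and `COC(=O)[C@@H:9]1[CH2:7][CH:3]=[CH:6][C@@H:4](C(F)(F)F)[CH2:5]1` for exo. The ortho products are `COC(=O)[C@@H:9]1[CH2:5][CH2:7][CH:3]=[CH:6][C@@H:4]1C(F)(F)F` for endo and `COC(=O)[C@@H:9]1[CH2:5][CH2:7][CH:3]=[CH:6][C@H:4]1C(F)(F)F` for exo. Within each pairing, the drawn products differ in configuration at C4.

Open points for later me: how far has each new bond come at each transition state? How high is each barrier? Does the pairing matter, or the name, or neither?

Bonds go ahead of energies in these notes. The bond orders are of Wiberg's kind, in the IAO basis and the charges are IAO charges, at B3LYP-D3(BJ)/def2-SVP. Start with the two meta paths. C7-C9 has covered 28% of the way to its product bond order at the transition state of the endo meta path, and C4-C5 has covered 40% of the way to its product bond order. C7-C9 has covered 29% of the way to its product bond order at the transition state of the exo meta path, and C4-C5 has covered 40% of the way to its product bond order. Now the ortho paths, with their other pair of new bonds. C7-C5 has covered 44% of the way to its product bond order at the transition state of the endo ortho path, and C4-C9 has covered 27% of the way to its product bond order. C7-C5 has covered 43% of the way to its product bond order at the transition state of the exo ortho path, and C4-C9 has covered 27% of the way to its product bond order. Where do these saddle points sit along the way from the two molecules to the ring? The transition state is early in all four paths.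

Now the heights. Unless something else is named, an energy here is an electronic energy at ωB97M-V/def2-TZVP on geometries from B3LYP-D3(BJ)/def2-SVP in the gas phase, and a barrier is counted from the separated molecules. Going through the four, the calculation gives a barrier of 16.7 kcal/mol in electronic energy above the separated molecules at ωB97M-V/def2-TZVP//B3LYP-D3(BJ)/def2-SVP in the gas phase on the endo meta path. Next comes a barrier of 16.3 kcal/mol in electronic energy above the separated molecules at ωB97M-V/def2-TZVP//B3LYP-D3(BJ)/def2-SVP in the gas phase on the endo ortho path. Then there is a barrier of 17.2 kcal/mol in electronic energy above the separated molecules at ωB97M-V/def2-TZVP//B3LYP-D3(BJ)/def2-SVP in the gas phase on the exo meta path. The fourth value is a barrier of 17.6 kcal/mol in electronic energy above the separated molecules at ωB97M-V/def2-TZVP//B3LYP-D3(BJ)/def2-SVP in the gas phase on the exo ortho path. The whole spread is a range of 1.3 kcal/mol between the lowest and the highest value of the barrier in electronic energy above the separated molecules at ωB97M-V/def2-TZVP//B3LYP-D3(BJ)/def2-SVP in the gas phase in the series.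

What about the two endo paths, side by side? The endo ortho path and the endo meta path lie too close to name a winner. In numbers, the barrier in electronic energy above the separated molecules at ωB97M-V/def2-TZVP//B3LYP-D3(BJ)/def2-SVP in the gas phase of the endo ortho path and that of the endo meta path lie 0.4 kcal/mol apart, which counts as about the same.

Next question: what does the name do within one pairing? For the meta pairing, the barrier in electronic energy above the separated molecules at ωB97M-V/def2-TZVP//B3LYP-D3(BJ)/def2-SVP in the gas phase on the exo meta path, 17.2 kcal/mol, and that on the endo meta path, 16.7 kcal/mol, are about the same. For the ortho pairing, the barrier in electronic energy above the separated molecules at ωB97M-V/def2-TZVP//B3LYP-D3(BJ)/def2-SVP in the gas phase on the exo ortho path, 17.6 kcal/mol, is higher than that on the endo ortho path, 16.3 kcal/mol. Now the cross pairs, where pairing and name both change. One of them gives this: the barrier in electronic energy above the separated molecules at ωB97M-V/def2-TZVP//B3LYP-D3(BJ)/def2-SVP in the gas phase of the endo ortho path and that of the exo meta path lie 0.9 kcal/mol apart, which counts as about the same. The other cross pair reads like so in the calculation: the barrier in electronic energy above the separated molecules at ωB97M-V/def2-TZVP//B3LYP-D3(BJ)/def2-SVP in the gas phase on the endo meta path, 16.7 kcal/mol, and that on the exo ortho path, 17.6 kcal/mol, are about the same.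

The product side remains, one ring at a time. The calculation has a reaction energy of -48.5 kcal/mol in electronic energy between the separate, relaxed molecules of the two sides at ωB97M-V/def2-TZVP//B3LYP-D3(BJ)/def2-SVP in the gas phase on the endo meta path. Beside it stands a reaction energy of -46.3 kcal/mol in electronic energy between the separate, relaxed molecules of the two sides at ωB97M-V/def2-TZVP//B3LYP-D3(BJ)/def2-SVP in the gas phase on the endo ortho path. Then comes a reaction energy of -48.9 kcal/mol in electronic energy between the separate, relaxed molecules of the two sides at ωB97M-V/def2-TZVP//B3LYP-D3(BJ)/def2-SVP in the gas phase on the exo meta path. The fourth ring has a reaction energy of -47.8 kcal/mol in electronic energy between the separate, relaxed molecules of the two sides at ωB97M-V/def2-TZVP//B3LYP-D3(BJ)/def2-SVP in the gas phase on the exo ortho path.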